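Bonds to make and break, read off the drawing: `N[CH:9]([CH3:7])[CH:4](O)[CH:3]=[CH2:2]>>O/[CH:4]=[CH:3]\[CH3:2].N[CH:9]=[CH2:7]`. The steps classed with this one are steps that start from one molecule, taken from two public data sets and computed anew; they share one pattern of bonds with it: a carbon-hydrogen bond forms, a carbon-carbon bond breaks, a carbon-hydrogen bond breaks, two carbon-carbon single bonds become double bonds and a carbon-carbon double bond becomes a single bond. For the class it counts which bonds change and which of them share an atom, nothing else in the molecule; no member has more than 10 non-hydrogen atoms.

C2-H7 forms, C7-H7 breaks and C4-C9 breaks. The reactant `[CH2:2]=[CH:3][CH:4](O)[CH:9]([CH3:7])N` is an open chain of five carbons with a hydroxyl group and an amino group on neighbouring carbons. C2 is the methylene end of a terminal alkene, joined through a double bond to C3. C3 is attached to C4, which bears the hydroxyl group and one hydrogen. C4 is attached to C9, which bears the amino group and one hydrogen. C7 is the methyl carbon on C9, and H7 is one of its three hydrogens. C9-C7 rises to a double bond, C4-C3 rises to a double bond and C3-C2 drops to a single bond. At the saddle point, H7, C2, C3, C4, C9 and C7 form a ring of six atoms. The fragment from C2, C3 and C4 is the enol `[CH3:2]/[CH:3]=[CH:4]\O`: C2 is now a methyl carbon holding the former H7, and C4 bears the hydroxyl group on its new double bond to C3, drawn cis to that methyl group. The fragment from C9 and C7 is the enamine `[CH2:7]=[CH:9]N`: C9 bears the amino group on its new double bond to C7, and C7 is now a methylene end.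

Both barriers are electronic energies in the gas phase, counted from the minimum at the reactant end of the path, on geometries from B3LYP-D3(BJ)/def2-SVP. This step's barrier is 48.3 kcal/mol at B3LYP/def2-SVP and 47.2 kcal/mol at B3LYP-D3(BJ)/def2-SVP: it moves by -1.1 kcal/mol. Eight of ten of the 50 steps of its class computed alike show a move between -1.5 kcal/mol and -0.2 kcal/mol, with a median of -1.0 kcal/mol: this step lies inside that span. Take the barrier at B3LYP/def2-SVP of a next step computed alike and add the median of its class; the barrier at B3LYP-D3(BJ)/def2-SVP should lie within 0.8 kcal/mol of that: the sum lay that near in eight of ten or more of the steps counted. This step's own two misses: 1.1 kcal/mol with nothing added, 0.1 kcal/mol with the median added (47.3 kcal/mol against 47.2 kcal/mol); the second is within the allowance. This step belongs to the 50 steps counted. B3LYP-D3(BJ)/def2-SVP puts this step's barrier too low: on the same geometries ωB97M-V/def2-TZVP gives 57.3 kcal/mol.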